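Here is the step, and you begin with the groups on its reacting atoms: `C[C@@:6](C(F)F)([CH2:1][CH:4]=[CH2:2])[CH:8]=[CH2:5]>>C/[C:6](C(F)F)=[CH:8]/[CH2:5][CH2:2][CH:4]=[CH2:1]`. The step drawn here, read from left to right, is a Cope rearrangement. What do you see at C6? This carbon is quaternary and bears four different groups: a methyl group, a difluoromethyl group, an allyl group attached through C1, and a vinyl group attached through C8. The drawing marks C6 as a stereocentre. The two fluorines stand on the carbon next to C6, and that carbon also carries one hydrogen. What about the other reacting atoms? C1 is a methylene joined to C6 and to C4. C4 bears one hydrogen and is double-bonded to the methylene end C2. On the other arm, C8 bears one hydrogen and is double-bonded to the methylene end C5. You can therefore trace a chain of six carbons, C2, C4, C1, C6, C8 and C5, with a double bond at each end and the C1-C6 bond in the middle.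

Which bonds change? The C1-C6 bond breaks, and the new C2-C5 bond forms between the two methylene ends. C4-C1 rises to a double bond, and C2-C4 drops to a single bond. On the other arm, C6-C8 rises to a double bond, and C8-C5 drops to a single bond. In the product, C6 bears the methyl and difluoromethyl groups beside its double bond to C8, drawn with the methyl group trans to C5, and C1 has become a methylene end. At the saddle point in the calculation, the six reacting atoms form a ring with the shape of a boat.

Counted from the reactant at its lowest located minimum: electronic energies, gas phase, geometries from B3LYP-D3(BJ)/def2-SVP throughout. At B3LYP-D3(BJ)/def2-SVP this step's barrier is 40.2 kcal/mol, at B3LYP-D3(BJ)/def2-TZVP 39.1 kcal/mol: a move by -1.1 kcal/mol. In its class, 506 steps computed alike, the same change comes to -0.3 kcal/mol in the median and to between -1.0 kcal/mol and +0.7 kcal/mol in eight of ten: this step lies under the lower end of that span. A small median move, -0.3 kcal/mol: on a next step of this class computed alike allow for 1.0 kcal/mol around the barrier at B3LYP-D3(BJ)/def2-SVP with the median added: so near the sum came to the barrier at B3LYP-D3(BJ)/def2-TZVP in eight of ten or more of these steps. On this step itself 40.2 kcal/mol with the median added gives 39.9 kcal/mol, 0.8 kcal/mol from the 39.1 kcal/mol at B3LYP-D3(BJ)/def2-TZVP: within that allowance. With the geometries unchanged, a better level, ωB97M-V/def2-TZVP, gives this step a barrier of 48.5 kcal/mol.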